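At the reactant end of the path stand two separate partners, one with a carbon-sulfur double bond and one with a carbon-carbon triple bond. The step as drawn is `[CH2:4]=[S+:5][O-:3].c1cncc([C:2]#[CH:1])c1>>c1cncc([C:2]2=[CH:1][O:3][S:5][CH2:4]2)c1`.

The step drawn here, read from left to right, is a 1,3-dipolar cycloaddition of a sulfine (a thiocarbonyl oxide) to an alkyne.

Read the labels in the sulfine. C4 is a methylene carbon, S5 stands in the middle of a chain of three atoms, and O3 is the other end of that chain. S5 bears a positive formal charge and O3 a negative one. In the alkyne, C1 carries a hydrogen and C2 carries a pyridine ring.

The two ends of the chain are the atoms that take up new bonds. C4 bonds to C2 and O3 bonds to C1, so two bonds form, C4-C2 and O3-C1. C4-S5, drawn double in the sulfine, drops to a single bond. C2-C1, drawn triple in the alkyne, is drawn double in the product. S5-O3 is drawn single on both sides. The product is a ring of five atoms with no formal charges left, and C2 bears the pyridine ring there as well.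

Energies and bond orders come in from here on. For all that comes now, the level is B3LYP-D3(BJ)/def2-SVP in the gas phase and the energies are given in electronic energy, unless something else is named; a barrier is counted from the complex of the two partners. The bond orders are of Wiberg's kind, in the IAO basis and the charges are IAO charges.

Where on the path does the transition state lie? The transition state lies at 36% of the stretch of the path in which the bonds change. Judged by how far the bond changes have come, the transition state is early. The path runs in one stage.

At the transition state the reacting atoms C1, C2, C4, S5 and O3 form a ring of five atoms. What distances and bond orders do C4-C2 and O3-C1 have at that point? At 36% of the stretch of the path in which the bonds change the electronic energy at B3LYP-D3(BJ)/def2-SVP in the gas phase is 19.6 kcal/mol above the complex of the two partners, with C4-C2 at 2.30 Å (bond order 0.31), O3-C1 at 2.03 Å (0.36).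

How high is the barrier to that point? The calculation arrives at a barrier in electronic energy above the complex of the two partners at B3LYP-D3(BJ)/def2-SVP in the gas phase that comes to 19.6 kcal/mol. Beside it stands a barrier in electronic energy above the complex of the two partners at ωB97M-V/def2-TZVP//B3LYP-D3(BJ)/def2-SVP in the gas phase that comes to 27.7 kcal/mol.

What do the two new bonds, C4-C2 and O3-C1, look like on the product side of the transition state? At 96% of the stretch of the path in which the bonds change the electronic energy at B3LYP-D3(BJ)/def2-SVP in the gas phase is 41.9 kcal/mol below the complex of the two partners, with C4-C2 at 1.60 Å (bond order 0.95), O3-C1 at 1.41 Å (1.04).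

The point at 96% of that stretch is not the path's end: its energy stands 17.5 kcal/mol above the minimum at the product end of the path. The calculation gives a reaction energy in electronic energy between the minima at the two ends of the path at B3LYP-D3(BJ)/def2-SVP in the gas phase that comes to -59.4 kcal/mol. A basis as small as def2-SVP describes oxidised sulfur poorly. On the same geometries the more reliable ωB97M-V/def2-TZVP gives this step a reaction energy of -47.5 kcal/mol.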